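Which bonds change, and between which labelled atoms, in the step `CC(=O)[C:5]#[N+:7][S-:1].C1C[C:4](=[O:3])C1>>CC(=O)[C:5]1=[N:7][S:1][O:3][C:4]12CCC2`?

In the nitrile sulfide `CC(=O)[C:5]#[N+:7][S-:1]`, C5 carries an acetyl group and is triply bonded to N7, which bears the formal positive charge, while S1 at the end of the chain bears the formal negative charge. In the ketone `C1C[C:4](=[O:3])C1`, the carbonyl carbon C4 stands in a four-membered ring between two methylene groups, and O3 is doubly bonded to it.

As drawn, from left to right, this step is a 1,3-dipolar cycloaddition of a nitrile sulfide to a carbonyl group.

This way round is one of two ways in which these two partners could add; calculation alone does not settle which way such partners take in an experiment.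

Two bonds form: C5-C4 joins the carbon of the nitrile sulfide to the carbonyl carbon, and S1-O3 joins the sulfur to the carbonyl oxygen. C4-O3 drops to a single bond, and C5-N7, triple in the reactant, is a double bond in the product. The product is `CC(=O)[C:5]1=[N:7][S:1][O:3][C:4]12CCC2`, in which C5, N7, S1, O3 and C4 make up a five-membered ring that carries no formal charges. C4, with three neighbours in the ketone, has four in the product and is the spiro centre shared by the five-membered and the four-membered ring.

Barriers are told in electronic energy, at B3LYP-D3(BJ)/def2-SVP; the zero of every barrier is the separated molecules; no structure was relaxed in a solvent model: each such model acts on the gas-phase geometries as they are.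

For this step a barrier of 14.0 kcal/mol in the gas phase stands beside one of 15.6 kcal/mol in a conductor-like polarizable continuum model of toluene: the change of medium shifts the barrier by +1.6 kcal/mol.

Among the steps counted for the class, 52 in all, this change of medium moves the barrier by +1.9 kcal/mol in the median; +1.2 kcal/mol to +2.7 kcal/mol covers eight of ten steps; this step is not one of the counted; it lies within that span; most steps that come with a remark of their own, like the one given above, were kept out of such counts.

For a further step that belongs to this class, add 1.9 kcal/mol to its barrier in the gas phase to estimate the one in the conductor-like model of toluene; the margin that goes with the estimate is 0.8 kcal/mol (so far does the span reach from its median); no error of a continuum model is in that margin, only the spread of the shift.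

Taking this step as the case, 14.0 kcal/mol plus 1.9 kcal/mol is 15.9 kcal/mol; the calculation in the conductor-like model of toluene gives 15.6 kcal/mol; the gap, 0.3 kcal/mol, lies inside the margin; with nothing added the gap would be 1.6 kcal/mol.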